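The groups at the reacting atoms of this case can be read straight from the drawing, `O=c1o[cH:7][c:3](C(F)(F)F)[cH:8][cH:2]1.C1CC1[C:5]#[CH:9]>>O=C1O[C@@H:7]2[C:3](C(F)(F)F)=[CH:8][C@H:2]1[C:5](C1CC1)=[CH:9]2`: a trifluoromethyl group stands on C3 and a cyclopropyl group on C5, while C2, C7, C8 and C9 each carry one hydrogen. The ring component, `O=c1o[cH:7][c:3](C(F)(F)F)[cH:8][cH:2]1`, is a six-membered ring of five carbons and one oxygen, with a carbonyl group on the carbon beside that oxygen. The other component, `C1CC1[C:5]#[CH:9]`, is a terminal alkyne whose two alkyne carbons are C5 and C9.

The step drawn here, read from left to right, is a Diels-Alder reaction of a 2-pyrone with an alkyne.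

In the ring, the four carbons C2, C8, C3 and C7 make up the diene, and its ends are C2 and C7. C2 is bonded to the carbonyl carbon and C7 to the ring oxygen. These two neighbours are bonded to each other, so the ester link of the ring spans the two ends of the diene. C3, with its trifluoromethyl group, stands directly beside C7, and C8, with its hydrogen, stands directly beside C2. On the alkyne, C5 joins the cyclopropyl group to the triple bond, and C9 is the end carbon with its hydrogen.

Two bonds form. C2-C5 forms between the ring carbon beside the carbonyl group and the alkyne carbon with the cyclopropyl group. C7-C9 forms between the ring carbon beside the ring oxygen and the alkyne carbon with the hydrogen. The cyclopropyl group therefore sits on one atom of the new bond C2-C5, and the trifluoromethyl group sits on a neighbour of C7, one atom of the new bond C7-C9.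

As drawn, no bond breaks in this step, and the other changes are changes of bond order. With localised double bonds, the ring has C2-C8 and C3-C7 double, with C3-C8 single between them. C2-C8 drops to a single bond, C3-C7 drops to a single bond, and C3-C8 rises to a double bond. C5-C9, a triple bond in the alkyne, is a double bond in the product.

The product, `O=C1O[C@@H:7]2[C:3](C(F)(F)F)=[CH:8][C@H:2]1[C:5](C1CC1)=[CH:9]2`, is bicyclic: C2 and C7 are joined by three bridges of two atoms each, namely C8 with C3, C5 with C9, and the carbonyl carbon with the ring oxygen.

How far have C2-C5 and C7-C9 come at the saddle point of this step, and where does that place it among its like?

A bond's progress is the share made of its change in Wiberg bond order from end to end of the path; the energies, electronic, in the gas phase, at B3LYP-D3(BJ)/def2-SVP, count from the complex of the two partners. The step has a barrier of 23.9 kcal/mol and a reaction energy of -30.9 kcal/mol. The saddle point has C2-C5 at 2.65 Å (bond order 0.19) and C7-C9 at 1.97 Å (bond order 0.47). The 234 steps of its class, computed alike, have a median of 33% for how far the two forming bonds have come at the saddle point, and eight of ten lie between 31% and 35%; here it is 33% on the mean: this step lies inside that span. Halved at the median of their reaction energies, -32.0 kcal/mol, these steps show a median of 32% at the saddle points of the more downhill half and of 34% in the other half: in this class the bonds have come less far at the saddle points of the more downhill steps; this step is of the less downhill half. Three classes computed alike, in the order of their median reaction energies, each with that median and with the median of how far the bonds have come at its saddle points: a 1,3-dipolar cycloaddition of a nitrile sulfide to an alkene, 731 steps: -34.9 kcal/mol, 27%; this step's class, 234 steps: -32.0 kcal/mol, 33%; a loss of carbon monoxide from a furan-2,3-dione to an alpha-oxoketene, 322 steps: +19.0 kcal/mol, 68%. Eight of ten or more of the steps of this step's class keep within 2 points of its median; allow for as much on a next step of the class; less far the more downhill that next step is. At the more reliable ωB97M-V/def2-TZVP the median reaction energy for the 1,3-dipolar cycloaddition of a nitrile sulfide to an alkene would be about -45 kcal/mol in place of -34.9 kcal/mol.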